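Two bonds matter in `C1(C(OC)=O)=C(NC(=C(C(=O)OC)C1c1n2c(n[c:8]1[Cl:7])sc(c2C)C)C)C.CCC[NH2:6]>>n12c(n[c:8]([NH2+:6]CCC)c2C2C(C(OC)=O)=C(C)NC(C)=C2C(OC)=O)sc(C)c1C.[Cl-:7]`: C8-N6 forms and C8-Cl7 breaks. In the substrate C8 is a ring carbon bonded to Cl7 and to a ring nitrogen. N6 is the nitrogen of the propylamine, neutral, with two hydrogens. In the product N6 has a positive charge and keeps both hydrogens, and Cl7 stands alone as chloride. So two neutral molecules give a cation and an anion. In kind, the step is an attack of a neutral amine at a heteroaryl carbon that bears chlorine.

I have one saddle point here, and I want to pin down what its barrier means. How high is it? What happens to the number when I change the kind of energy? From which zero do I count? I take these one at a time.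

The zero is the isolated molecules, with gas-phase electronic energy, save where noted. A neural network potential named OrbMol v2 supplied both geometries and energies. I begin with the bare number: this step has a barrier of 34.6 kcal/mol in electronic energy above the separate molecules. The path was followed from a single starting conformer.

Now I move on to free energy, and I need one definition for it. In the treatment of low modes after Grimme, each vibration's entropy lies between that of a harmonic oscillator and that of a free rotor, the softer the vibration, the closer to the rotor, while zero-point energy and enthalpy stay harmonic. The barrier from the separate molecules rises by 13.8 kcal/mol when free energy (298 K and 1 atm, Grimme's treatment of low modes) is used instead of electronic energy. That places the step at a barrier of 48.4 kcal/mol in free energy above the separate molecules.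

Now the zero. Two partners give me two places to count from: apart, or paired. I go back to electronic energy for this. Counting from the complex of both partners instead of the isolated molecules puts 8.0 kcal/mol on the electronic barrier. The step then has a barrier of 42.6 kcal/mol in electronic energy above the complex of both partners. I repeat the count in free energy: the step has a barrier of 42.8 kcal/mol in free energy above the complex of the two partners.

Where does the step lead? I turn to the products. The step has a reaction energy of -15.0 kcal/mol in electronic energy from the first minimum to the last, with the products together as an ion pair (from the complex, not from the separated molecules). The potential aims to copy ωB97M-V/def2-TZVPD. To match DFT on steps of this kind, the energy of the saddle point was lowered by three tenths of a kcal/mol.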